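Study notes, one step, for later: `C[S:4]Cc1cccc(F)c1.CC(=O)[CH2:1][Br:7]>>CC(=O)[CH2:1][S@+:4](C)Cc1cccc(F)c1.[Br-:7]`.

The forecaster pictured S4 attacking C1 from the side opposite Br7 as soon as it saw the structures. The step drawn here, read from left to right, is a bimolecular alkylation of a sulfide by an alkyl halide to a sulfonium salt. Partner A is `C[S:4]Cc1cccc(F)c1`, which bears S4, and partner B is `CC(=O)[CH2:1][Br:7]`, which bears C1 and Br7.

Reading the drawing before anything else. S4 has two carbon neighbours on the left, a methyl group and a benzyl group whose ring carries a fluorine. C1 is a methylene sitting between the carbonyl carbon and Br7. Two bonds change: S4-C1 forms and C1-Br7 breaks. The left side holds two neutral molecules, and the right side holds a cation with a formal positive charge on sulfur plus a free bromide anion. S4 ends up with three different carbon groups. The ketone and the fluorinated ring are drawn unchanged on both sides.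

Now the forecaster's line of thought toward a barrier. The forecaster reasoned that charge would separate along the way and that the surrounding medium would ease it. The forecaster argued that C1 should be activated toward this attack, since the trigonal arrangement forming there could interact with the carbonyl system. It expected bromide to be a good leaving group. The forecaster reasoned that the ring fluorine would temper the sulfur only slightly from its remote position. Sulfur should be a soft, polarizable nucleophile well matched to a soft carbon electrophile. The forecaster concluded that all these groups would push the barrier the same way (mistakenly in the case of the fluorine, which works slightly against the rest), and it put one figure on it.

Then the geometry of the saddle point. The forecaster expected both partial bonds to be clearly stretched, and it gave each one its own figure from its normal length. The forecaster pictured one bond partly made and the other partly broken, with the charge only partly separated. It concluded that the transition state would lie in the central region.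

On to what the calculation has. What does the path look like? The path runs in one stage. The optimised saddle point has an angle S4-C1-Br7 of 176° at the transition state.

Take the forming bond: the structure shows an S4-C1 distance of 2.44 Å at the transition state. The forecast of 2.40 Å for S4-C1 came out 0.04 Å too short, which counts as a hit. For scale, the path also holds an S4-C1 distance of 1.82 Å at the product end of the path.

The breaking bond comes next, with a C1-Br7 distance of 1.98 Å at the reactant end of the path and a C1-Br7 distance of 2.48 Å at the transition state. The forecast of 2.48 Å for C1-Br7 came out exactly right, which counts as a hit.

Lengths alone leave the bonding open, and one convention has to go down here. By bond order is meant the Wiberg bond order in the IAO basis, by charge the IAO charge. The saddle point carries a bond order of 0.40 for S4-C1 at the transition state and a bond order of 0.44 for C1-Br7. S4-C1 stands at 41% of its change in bond order, and C1-Br7 stands at 55% of its change in bond order. The two forming and breaking bonds have made 48% of their change in bond order on average. The blind forecast that the transition state would be central holds: this is a central transition state.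

Now the charges, each set beside its reactant value. The sulfur shows a charge of 0.05 e on S4 at the reactant end of the path and a charge of 0.32 e on S4 at the transition state. The attacked carbon shows a charge of -0.30 e on C1 at the reactant end of the path and a charge of -0.22 e on C1 at the transition state. The bromine shows a charge of -0.08 e on Br7 at the reactant end of the path and a charge of -0.54 e on Br7 at the transition state.

Energies from here on, so the convention goes first. Barriers are counted from the separated molecules; unless something else is named they are given in free energy (low modes after Grimme, 1 atm), in a conductor-like polarizable continuum model of acetonitrile, at B3LYP-D3(BJ)/ma-def2-SVP (with p functions on hydrogen); the geometries were optimised in that medium too.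

Orbitals of the separate molecules, to start with. Partner A has the HOMO of partner A at -6.3 eV and the LUMO of partner A at -1.0 eV. Partner B has the HOMO of partner B at -7.5 eV and the LUMO of partner B at -2.0 eV. The gap from the HOMO of partner B to the LUMO of partner A, 6.5 eV, is larger than the gap from the HOMO of partner A to the LUMO of partner B, 4.4 eV.

How do the two ends of the step compare? The calculation has a reaction energy in free energy (low modes after Grimme, 1 atm) between the separate, relaxed molecules of the two sides at B3LYP-D3(BJ)/ma-def2-SVP (with p functions on hydrogen) in a conductor-like polarizable continuum model of acetonitrile that comes to -2.4 kcal/mol.

Which partner pays for reaching the saddle point? The electronic distortion energy of partner A at B3LYP-D3(BJ)/ma-def2-SVP (with p functions on hydrogen) in a conductor-like polarizable continuum model of acetonitrile, 0.8 kcal/mol, is smaller than that of partner B, 22.0 kcal/mol. Against those costs stands an electronic interaction energy of -16.7 kcal/mol between the two distorted partners at the transition state at B3LYP-D3(BJ)/ma-def2-SVP (with p functions on hydrogen) in a conductor-like polarizable continuum model of acetonitrile. The 0.8 kcal/mol of electronic energy to distort partner A, the 22.0 kcal/mol of electronic energy to distort partner B and the electronic interaction energy of -16.7 kcal/mol between them add up to the barrier of 6.1 kcal/mol in electronic energy above the separated molecules at B3LYP-D3(BJ)/ma-def2-SVP (with p functions on hydrogen) in a conductor-like polarizable continuum model of acetonitrile.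

The number this whole step hangs on is a 20.2 kcal/mol barrier in free energy (low modes after Grimme, 1 atm) above the separated molecules at B3LYP-D3(BJ)/ma-def2-SVP (with p functions on hydrogen) in a conductor-like polarizable continuum model of acetonitrile. The blind forecast of 17.0 kcal/mol for the barrier in free energy (low modes after Grimme, 1 atm) above the separated molecules at B3LYP-D3(BJ)/ma-def2-SVP (with p functions on hydrogen) in a conductor-like polarizable continuum model of acetonitrile came out 3.2 kcal/mol too low. With the geometries unchanged, a better level, ωB97M-V/def2-TZVP, gives this step an electronic barrier of 14.1 kcal/mol.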